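Problem: for the addition of propene `C=CC` to `[H]/N=C\C(N)C=C`, written with labels as `C[CH:3]=[CH2:9].[H]/N=C\[CH:1](N)[CH:4]=[CH2:7]>>[H]/N=C\[C:1](N)=[CH:4]\[CH2:7][CH:3](C)[CH3:9]`, how high is the barrier, and what are the C9-H1, C3-C7 and C1-H1 distances at the transition state? The convention for the answer is given next.

The saddle point and the energies are the RGD1 data set's: electronic energies at B3LYP-D3/TZVP in the gas phase, each side as the set optimised it, each molecule on its own. The set assigned the saddle point to this reaction with a trained classifier and reports no path followed from it at a DFT level. Bond orders (Wiberg, IAO basis) and IAO charges are ours, at B3LYP-D3(BJ)/def2-SVP on the set's geometries.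

Solution. Read the drawn structures side by side. In the reactant, C1 carries H1, an amino group, the imine carbon and the vinyl group made of C4 and C7. In the product, the former H1 sits on C9, the former methylene carbon of propene, and C3 is bonded to C7. So C9-H1 forms, C3-C7 forms and C1-H1 breaks. C1-C4 rises to a double bond, while C7-C4 drops to a single bond and C3-C9 drops to a single bond. The six reacting atoms C1, H1, C9, C3, C7 and C4 form a ring of six atoms at the transition state.

How high should the barrier be? The forecaster reasoned that the nitrogen-bearing groups on C1 make H1 easy to give up and stabilise the emerging double bond, so that the barrier would be trimmed. The forecaster argued that propene, with only a methyl group, is a poor partner, and it reasoned that bonding at its substituted carbon would keep the barrier from sinking much. For the geometry, the forecaster pictured an evenly advanced saddle point, where C3-C7 should be long and partly made. It thought that H1 would sit roughly between its two carbons.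

The energy question is answered by a barrier above the separate reactants that comes to 30.3 kcal/mol. The blind forecast of 31.0 kcal/mol for the barrier came out 0.7 kcal/mol too high, which counts as a hit. The product side gives a reaction energy that comes to -33.2 kcal/mol. For the back reaction this means a reverse barrier above the product that comes to 63.5 kcal/mol.

Now the geometry. The optimised saddle point has lengths of 1.33 Å for C9-H1 and 2.56 Å for C3-C7 and 1.45 Å for C1-H1 at the transition state. On the hydrogen's new bond: the forecast of 1.45 Å for C9-H1 came out 0.12 Å too long, which counts as a hit. As for the carbon-carbon contact, the forecast of 2.20 Å for C3-C7 came out 0.36 Å too short. The bond orders speak to the same two bonds: the bond order of C3-C7 at the transition state, 0.27, is smaller than that of C9-H1, 0.51. Measured as shares of change, C1-H1 has made 59% of its change in bond order at the transition state, and C3-C7 has made 27% of its change in bond order. So the saddle point is less evenly advanced than the forecaster pictured, with the hydrogen transfer ahead of the formation of C3-C7.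

The answer: a barrier of 30.3 kcal/mol above the separate reactants at B3LYP-D3/TZVP; C9-H1 at 1.33 Å and C3-C7 at 2.56 Å and C1-H1 at 1.45 Å at the transition state.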